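I list the bonds that change in `CS(=O)(=O)[N:3]=[N+:4]=[N-:9].N#CCOC(=O)[CH:5]=[CH2:6]>>CS(=O)(=O)[N:3]1[N:4]=[N:9][C@H:5](C(=O)OCC#N)[CH2:6]1`. Two bonds form: N3-C6 and N9-C5. N3-N4 drops to a single bond. C6-C5 drops to a single bond. N3 carries the sulfonyl group, and C5 carries the ester group. N3, N4, N9, C5 and C6 make up the ring of five atoms in the product. As drawn, from left to right, this step is a 1,3-dipolar cycloaddition of an azide to an alkene.

Now the energy. One saddle point lies between these two ends, and I want its height. What is the barrier of this step? Which kind of energy do I quote, and how far does the number move when I change the kind, the level or the medium? Energies are given in electronic energy at ωB97M-V/def2-TZVP//B3LYP-D3(BJ)/def2-SVP in the gas phase and a barrier is counted from the separated molecules, unless something else is named. The calculation gives a barrier of 15.1 kcal/mol in electronic energy above the separated molecules at ωB97M-V/def2-TZVP//B3LYP-D3(BJ)/def2-SVP in the gas phase. I commit to that as my starting number.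

What does zero-point energy do to it? I get a barrier of 16.4 kcal/mol in electronic energy with zero-point energy above the separated molecules at ωB97M-V/def2-TZVP//B3LYP-D3(BJ)/def2-SVP in the gas phase. Next I write down a barrier of 15.8 kcal/mol in enthalpy above the separated molecules at ωB97M-V/def2-TZVP//B3LYP-D3(BJ)/def2-SVP in the gas phase. The computed figure after that is a barrier of 30.3 kcal/mol in free energy (harmonic, 1 atm) above the separated molecules at ωB97M-V/def2-TZVP//B3LYP-D3(BJ)/def2-SVP in the gas phase.

The treatment after Grimme puts each vibration's entropy between that of a harmonic oscillator and that of a free rotor, the softer the vibration, the closer to the rotor, while zero-point energy and enthalpy stay harmonic. With that treatment I have a barrier of 30.7 kcal/mol in free energy (low modes after Grimme, 1 atm) above the separated molecules at ωB97M-V/def2-TZVP//B3LYP-D3(BJ)/def2-SVP in the gas phase.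

The standard state is my last switch. On the harmonic side I get a barrier of 28.4 kcal/mol in free energy (harmonic, 1 M) above the separated molecules at ωB97M-V/def2-TZVP//B3LYP-D3(BJ)/def2-SVP in the gas phase. On the Grimme side I get a barrier of 28.9 kcal/mol in free energy (low modes after Grimme, 1 M) above the separated molecules at ωB97M-V/def2-TZVP//B3LYP-D3(BJ)/def2-SVP in the gas phase.

Now I hold the geometries still and change the level. Keeping the structures of the saddle point and of the minima on both sides as B3LYP-D3(BJ)/def2-SVP gave them, the barrier in electronic energy above the separated molecules in the gas phase is 8.0 kcal/mol at B3LYP-D3(BJ)/def2-SVP, 7.8 kcal/mol at PBE0-D3(BJ)/def2-SVP, 17.6 kcal/mol at ωB97X-D/def2-TZVP and 15.1 kcal/mol at ωB97M-V/def2-TZVP. I write down two shifts against the geometry's own level. In electronic energy in the gas phase, the change from B3LYP-D3(BJ)/def2-SVP to PBE0-D3(BJ)/def2-SVP//B3LYP-D3(BJ)/def2-SVP moves the barrier, counted from the separated molecules, by 0.2 kcal/mol: the two values count as about the same. In electronic energy in the gas phase, the change from B3LYP-D3(BJ)/def2-SVP to ωB97X-D/def2-TZVP//B3LYP-D3(BJ)/def2-SVP raises the barrier, counted from the separated molecules, by 9.6 kcal/mol.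

Solvent comes last, and I take four continuum models in turn. The barrier, counted from the separated molecules, rises by 3.1 kcal/mol on the way from the gas phase into a conductor-like polarizable continuum model of acetonitrile, at B3LYP-D3(BJ)/def2-SVP, in electronic energy. Then the second model of that solvent: the barrier, counted from the separated molecules, rises by 1.4 kcal/mol on the way from the gas phase into the SMD (solvation model based on density) continuum model of acetonitrile, at B3LYP-D3(BJ)/def2-SVP, in electronic energy. Now the other solvent. The barrier, counted from the separated molecules, rises by 1.7 kcal/mol on the way from the gas phase into a conductor-like polarizable continuum model of toluene, at B3LYP-D3(BJ)/def2-SVP, in electronic energy. And its second model: the barrier, counted from the separated molecules, moves by 0.3 kcal/mol on the way from the gas phase into the SMD (solvation model based on density) continuum model of toluene, at B3LYP-D3(BJ)/def2-SVP, in electronic energy: the two values count as about the same.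

Where does the step lead? I note a reaction energy of -8.9 kcal/mol in electronic energy between the minima at the two ends of the path at B3LYP-D3(BJ)/def2-SVP in the gas phase. The step ends with a reaction energy of -14.7 kcal/mol in electronic energy between the minima at the two ends of the path at ωB97M-V/def2-TZVP//B3LYP-D3(BJ)/def2-SVP in the gas phase.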